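Look at what sits on the reacting atoms. In the diazo ester `C=C[C:4](C(=O)OC)=[N+:9]=[N-:2]`, C4 carries a vinyl group and an ester group, with N9 bound to it and N2 at the end of the chain. That partner stays the same throughout. The other partner is a terminal alkyne, here `c1coc(C[C:7]#[CH:5])n1`: C5 bears the hydrogen and C7 bears a methylene. What happens when the two meet? Draw it out: `C=C[C:4](C(=O)OC)=[N+:9]=[N-:2].c1coc(C[C:7]#[CH:5])n1>>C=C[C@:4]1(C(=O)OC)[N:9]=[N:2][C:7](Cc2ncco2)=[CH:5]1`. Two bonds form, C4-C5 and N2-C7, and a ring of five atoms closes through C4, N9, N2, C7 and C5. C4-N9 drops to a single bond, and the triple bond C5-C7 ends up as the double bond of the ring. C4 becomes a saturated ring carbon that still holds its vinyl and ester groups.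

So what differs from member to member? Only the group on the methylene next to C7, and you can sort the four into two pairs. One pair puts a ring of five atoms on that methylene. The oxazol-2-yl member, `[CH:5]#[C:7]Cc1ncco1`, is joined through the ring carbon between nitrogen and oxygen. The 3-furyl member, `[CH:5]#[C:7]Cc1ccoc1`, is joined through a carbon with no bond to the ring oxygen. The other pair puts an ether oxygen in the chain. In the methoxymethyl member, `[CH:5]#[C:7]CCOC`, that oxygen stands two carbons from C7. In the ethoxy member, `[CH:5]#[C:7]COCC`, it stands one carbon from C7.

What should the barriers do, going by these structures alone? The forecaster reasoned that the diazo ester would be the electron-poorer partner and that the reaction would go more easily the richer the alkyne. The forecaster assumed that the groups would act mainly inductively through the saturated carbons. The forecaster reasoned that the distant oxygen of the methoxymethyl member would pull weakly and give the lowest barrier. The 3-furyl member should come next with its electron-rich ring. The ethoxy member should be slower with its oxygen right on the methylene. The forecaster argued that the oxazol-2-yl ring would withdraw most strongly of the four and give the highest barrier.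

Now for the energies, and first the terms: energies are given in electronic energy at ωB97M-V/def2-TZVP//B3LYP-D3(BJ)/def2-SVP in the gas phase and a barrier is counted from the separated molecules, unless something else is named. The blind forecast that the barriers would rise in the order the methoxymethyl member, the 3-furyl member, the ethoxy member and the oxazol-2-yl member does not hold: in rising order of the barrier in electronic energy above the separated molecules at ωB97M-V/def2-TZVP//B3LYP-D3(BJ)/def2-SVP in the gas phase: the oxazol-2-yl member, 19.2 kcal/mol, and the ethoxy member, 19.4 kcal/mol, and the 3-furyl member, 19.5 kcal/mol, about the same; the methoxymethyl member, 21.2 kcal/mol. Across the four members, the calculation has a range of 2.0 kcal/mol between the lowest and the highest value of the barrier in electronic energy above the separated molecules at ωB97M-V/def2-TZVP//B3LYP-D3(BJ)/def2-SVP in the gas phase in the series. Beside it stands a range of 1.0 kcal/mol between the lowest and the highest value of the barrier in electronic energy above the separated molecules at B3LYP-D3(BJ)/def2-SVP in the gas phase in the series.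

What else moves from member to member? Take one quantity at a time, beginning with the reaction energy. In one pair, the calculation assigns a reaction energy for the oxazol-2-yl member of -45.2 kcal/mol in electronic energy between the separate, relaxed molecules of the two sides at ωB97M-V/def2-TZVP//B3LYP-D3(BJ)/def2-SVP in the gas phase. Next to it stands a reaction energy for the 3-furyl member of -45.0 kcal/mol in electronic energy between the separate, relaxed molecules of the two sides at ωB97M-V/def2-TZVP//B3LYP-D3(BJ)/def2-SVP in the gas phase. In the other pair you meet a reaction energy for the methoxymethyl member of -42.3 kcal/mol in electronic energy between the separate, relaxed molecules of the two sides at ωB97M-V/def2-TZVP//B3LYP-D3(BJ)/def2-SVP in the gas phase. Its partner comes with a reaction energy for the ethoxy member of -43.3 kcal/mol in electronic energy between the separate, relaxed molecules of the two sides at ωB97M-V/def2-TZVP//B3LYP-D3(BJ)/def2-SVP in the gas phase.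

How far has the reaction come at the saddle point? Charges are IAO charges and bond orders are Wiberg bond orders in the IAO basis, at B3LYP-D3(BJ)/def2-SVP. The transition state is early in all four members. Member by member, the two forming bonds have made 29% of their change in bond order on average at the transition state of the oxazol-2-yl member, and the two forming bonds have made 30% of their change in bond order on average at the transition state of the 3-furyl member. In the same way, the two forming bonds have made 29% of their change in bond order on average at the transition state of the methoxymethyl member, and the two forming bonds have made 30% of their change in bond order on average at the transition state of the ethoxy member.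

What about one forming distance on its own? One pair has a C4-C5 distance of 2.23 Å at the transition state of the oxazol-2-yl member and a C4-C5 distance of 2.23 Å at the transition state of the 3-furyl member. The other pair has a C4-C5 distance of 2.22 Å at the transition state of the methoxymethyl member and a C4-C5 distance of 2.21 Å at the transition state of the ethoxy member.

And how evenly do the two new bonds change? The optimised structures give a synchronicity of 0.97 at the transition state of the oxazol-2-yl member and a synchronicity of 1.00 at the transition state of the 3-furyl member. For the two ethers you read a synchronicity of 0.97 at the transition state of the methoxymethyl member and a synchronicity of 0.96 at the transition state of the ethoxy member.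

One last look, at the atom that carries the varied chain. Here you see C7 with a charge of -0.04 e at the transition state of the oxazol-2-yl member and C7 with a charge of -0.03 e at the transition state of the 3-furyl member. The two ethers offer C7 with a charge of -0.04 e at the transition state of the methoxymethyl member and C7 with a charge of -0.06 e at the transition state of the ethoxy member.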